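`[H]/[O+]=[C-:5]\[O:4][C:7](C)(C)[CH:9](C)O`

Two bonds have to break, C9-H9 and C7-O4, and one new bond, C5-H9, forms. That is what the step asks of `[H]/[O+]=[C-:5]\[O:4][C:7](C)(C)[CH:9](C)O`, where C5 is the carbon bearing a formal negative charge beside a positively charged oxygen, and O4 ties it to the quaternary carbon C7.

What comes out of these changes? H9 ends on C5, and C5 keeps O4, so the small fragment leaves as `[O:4]=[CH:5]O`, in which C5-O4 rises to a double bond and the bond from C5 to the other oxygen drops to a single bond. The carbon chain, having given up H9 at C9 and O4 at C7, is left as `C[C:7](C)=[C:9](C)O`, in which C9-C7 rises to a double bond.

How are the reacting atoms arranged at the saddle point? They form a ring of five atoms: H9, C5, O4, C7 and C9.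

Where do the geometries come from? The saddle point and the minima on both sides of it were optimised at B3LYP-D3(BJ)/def2-SVP in the gas phase; every other level named below is a single point on those geometries. As a convention, energies are given in electronic energy at B3LYP-D3(BJ)/def2-SVP in the gas phase, unless something else is named, and a barrier is counted from the minimum at the reactant end of the path.

How high is the saddle point at the geometry's own level, and where does the path end? The optimised structures yield a 23.5 kcal/mol barrier in electronic energy above the minimum at the reactant end of the path at B3LYP-D3(BJ)/def2-SVP in the gas phase. Between the ends of the path lies a reaction energy of -37.5 kcal/mol in electronic energy between the minima at the two ends of the path at B3LYP-D3(BJ)/def2-SVP in the gas phase.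

What remains of the number once the dispersion term is left away? The single points give a 23.6 kcal/mol barrier in electronic energy above the minimum at the reactant end of the path at B3LYP/def2-SVP//B3LYP-D3(BJ)/def2-SVP in the gas phase. Set against the starting level, going from B3LYP-D3(BJ)/def2-SVP to B3LYP/def2-SVP//B3LYP-D3(BJ)/def2-SVP, in electronic energy in the gas phase, moves the barrier, counted from the minimum at the reactant end of the path, by 0.1 kcal/mol, which counts as about the same.

What does the next level in line say of the same saddle point? Here the calculation finds a 33.9 kcal/mol barrier in electronic energy above the minimum at the reactant end of the path at M06-2X/def2-TZVP//B3LYP-D3(BJ)/def2-SVP in the gas phase, beside a reaction energy of -32.0 kcal/mol in electronic energy between the minima at the two ends of the path at M06-2X/def2-TZVP//B3LYP-D3(BJ)/def2-SVP in the gas phase. As for the shift, going from B3LYP-D3(BJ)/def2-SVP to M06-2X/def2-TZVP//B3LYP-D3(BJ)/def2-SVP, in electronic energy in the gas phase, raises the barrier, counted from the minimum at the reactant end of the path, by 10.4 kcal/mol.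

And the remaining level? Its single points come to a 32.3 kcal/mol barrier in electronic energy above the minimum at the reactant end of the path at ωB97M-V/def2-TZVP//B3LYP-D3(BJ)/def2-SVP in the gas phase, with a reaction energy of -31.1 kcal/mol in electronic energy between the minima at the two ends of the path at ωB97M-V/def2-TZVP//B3LYP-D3(BJ)/def2-SVP in the gas phase. For this pair of levels, going from B3LYP-D3(BJ)/def2-SVP to ωB97M-V/def2-TZVP//B3LYP-D3(BJ)/def2-SVP, in electronic energy in the gas phase, raises the barrier, counted from the minimum at the reactant end of the path, by 8.8 kcal/mol.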